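At the reactant end of the path, before any bond has started to change, what is present? Two separate molecules, which the step as drawn takes to a single product: `O=c1o[cH:1][cH:8][cH:3][c:2]1C(F)(F)F.FC(F)(F)[C:6]#[CH:7]>>O=C1O[C@H:1]2[CH:8]=[CH:3][C@:2]1(C(F)(F)F)[CH:7]=[C:6]2C(F)(F)F`.

As drawn, from left to right, this step is a Diels-Alder reaction of a 2-pyrone with an alkyne.

What is the ring molecule? It is a six-membered ring of five carbons and one oxygen. Walking round from the ring oxygen, one meets C1, C8, C3 and C2, then the carbonyl carbon, which closes back onto the ring oxygen. As drawn in its plain form, the four labelled carbons are the diene, with double bonds at C8-C1 and C2-C3.

What does that diene bear at its two ends and between them? C1 carries one hydrogen and is bonded to the ring oxygen. C2 carries a trifluoromethyl group and is bonded to the carbonyl carbon. C8 and C3, the two inner carbons, carry one hydrogen each.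

What is the other molecule? It is a terminal alkyne with a triple bond between C6 and C7. C6 carries a trifluoromethyl group and C7 carries one hydrogen.

Which new bonds form? There are two: C2-C7 and C1-C6. The ring carbon with the trifluoromethyl group joins the alkyne carbon with the hydrogen, and the ring carbon with the hydrogen joins the alkyne carbon with the trifluoromethyl group.

What becomes of the bonds already there? None of them breaks in this step. C8-C1 drops to a single bond, and so does C2-C3. C3-C8 rises to a double bond. C7-C6 drops from a triple to a double bond.

What stands at the product end? C1, C8, C3, C2, C7 and C6 now make up a six-membered carbon ring with its double bonds at C3-C8 and C7-C6. The ring oxygen and the carbonyl carbon remain linked and span that ring as a two-atom bridge from C1 to C2. C7, with its hydrogen, stands between the two carbons that bear trifluoromethyl groups, C2 and C6.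

A bond's progress is the share made of its change in Wiberg bond order from end to end of the path; the energies, electronic, in the gas phase, at B3LYP-D3(BJ)/def2-SVP, count from the complex of the two partners. 22.7 kcal/mol up to the saddle point, -35.4 kcal/mol from end to end of the path. The saddle point has C2-C7 at 2.28 Å (bond order 0.31) and C1-C6 at 2.18 Å (bond order 0.34). There the two forming bonds have come 33% of their way on the mean; in its class, 157 steps computed alike, the median is 33% and eight of ten lie between 31% and 35%: this step lies inside that span. Cut in two at their median reaction energy, -31.9 kcal/mol, these steps part so: the more downhill half has its saddle points at a median of 32%, the other half at 34%: in this class the bonds have come less far at the saddle points of the more downhill steps; this step is of the more downhill half. Its class beside two others computed alike, in the order of their median reaction energies; each gives that median and the median of how far the bonds have come at the saddle points: 127 steps of the kind a 1,2-shift of hydrogen in a singlet carbene: -55.2 kcal/mol, 48%; this step's own class, 157 steps: -31.9 kcal/mol, 33%; 221 steps of the kind a Diels-Alder reaction of an azine with an alkene: -6.9 kcal/mol, 42%. A next step of this step's class has 2 points to allow for around the class's median: eight of ten or more of its steps keep within that; less far the more downhill that next step is. At the more reliable ωB97M-V/def2-TZVP the median reaction energy for the Diels-Alder reaction of an azine with an alkene would be about -13 kcal/mol in place of -6.9 kcal/mol.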